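`COC(=O)Cc1cccc[n:1]1.C[C:2](=[O:7])[O:5][OH:8]`

At the ring nitrogen N1, one neighbouring carbon bears a side chain and the other bears hydrogen; at the peroxide oxygen O8, the neighbours are H8 and O5: `COC(=O)Cc1cccc[n:1]1.C[C:2](=[O:7])[O:5][OH:8]>>COC(=O)Cc1cccc[n+:1]1[O-:8].C[C:2]([OH:7])=[O:5]`. The step drawn here, read from left to right, is an oxidation of a pyridine at nitrogen to its N-oxide by a peracid. Two molecules stand on the left. The pyridine `COC(=O)Cc1cccc[n:1]1` has a six-membered ring, and its side chain is a methylene group that carries a methyl ester group. The peracid `C[C:2](=[O:7])[O:5][OH:8]` is peracetic acid, in which C2 bears a methyl group, a double bond to O7 and a single bond to O5. N1 carries no formal charge on the left, and neither does O8. Two molecules stand on the right as well. The N-oxide `COC(=O)Cc1cccc[n+:1]1[O-:8]` holds the new bond N1-O8, with a formal positive charge on N1 and a formal negative charge on O8, which has no other neighbour. The second product, `C[C:2](=[O:5])[OH:7]`, is acetic acid, and its new bond is H8-O7. Gone from the peracid are O8-O5 and O8-H8. O8 passes from O5 to N1, and H8 passes from O8 to O7. In the same step C2-O7 drops to a single bond and O5-C2 rises to a double bond. O7 now carries the former H8 as a hydroxyl oxygen, and O5, once a peroxide oxygen, is the carbonyl oxygen of the acid. The energies are electronic, in the gas phase; reaction energies are differences between the separate, relaxed molecules of the two sides; one set of geometries, optimised at B3LYP-D3(BJ)/def2-SVP, serves both levels. From B3LYP-D3(BJ)/def2-SVP to B3LYP-D3(BJ)/def2-TZVP this step's reaction energy goes from -28.5 kcal/mol to -27.0 kcal/mol, a shift of +1.5 kcal/mol. Within the class, over 58 counted steps, the shift has a median of +0.9 kcal/mol, eight of ten from +0.8 kcal/mol to +1.5 kcal/mol; among those counted, this step lies at the upper end of that span. Given a further step of the class, add 0.9 kcal/mol to the value at B3LYP-D3(BJ)/def2-SVP, and the result estimates that step's reaction energy at B3LYP-D3(BJ)/def2-TZVP, usually to within 0.6 kcal/mol, that span's farthest reach from its median; the margin tells how well the one level can stand in for the other in this class, not how accurate either is. This step by the rule: -28.5 kcal/mol plus 0.9 kcal/mol comes to -27.6 kcal/mol, against -27.0 kcal/mol at B3LYP-D3(BJ)/def2-TZVP, 0.6 kcal/mol away, inside the margin.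

How often such an estimate holds was counted on some computed cases of the class; for further cases it may hold less often.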